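Two groups sit at the reacting atoms of `COC(=O)C[C:9](=[CH2:5])[N-:2][N+:4]#[C:1]C>>COC(=O)C[C:9]1=[N:2][N:4]=[C:1](C)[CH2:5]1`: a methyl group on C1, and on C9 a methylene that carries a methyl ester. The step drawn here, read from left to right, is a 1,5-electrocyclisation of an N-vinyl nitrile imine.

In the reactant `[CH2:5]=[C:9](CC(=O)OC)[N-:2][N+:4]#[C:1]C`, five atoms make up an unbranched run: C5, C9, N2, N4, C1. C5 is a methylene end, bearing two hydrogens and joined to C9 by a double bond. C9 bears the side chain and is joined to N2 by a single bond. N2 carries a formal negative charge and bears no hydrogen. It is bonded to N4, which carries a formal positive charge. N4 is joined to C1 by a triple bond, and C1 also bears the methyl group. The ester group lies outside the run of five atoms, with the side-chain methylene between its carbonyl carbon and C9. The two ends of the run, C1 and C5, are unbonded in the reactant.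

C1-C5 forms as a new carbon-carbon single bond, so the run closes on itself. In the same step, C9-C5 drops to a single bond, N2-C9 rises to a double bond, and C1-N4, a triple bond in the reactant, becomes a double bond. No bond of the ester group or of the methyl group on C1 changes. The product `COC(=O)C[C:9]1=[N:2][N:4]=[C:1](C)[CH2:5]1` is neutral as drawn and holds a new five-membered ring, in which C5 is a methylene between C1 and C9, C1 bears the methyl group, and C9 bears the side chain.

Counted from the reactant at its lowest located minimum: electronic energies, gas phase, geometries from B3LYP-D3(BJ)/def2-SVP throughout. At B3LYP-D3(BJ)/def2-SVP this step's barrier is 18.7 kcal/mol, at B3LYP-D3(BJ)/def2-TZVP 17.0 kcal/mol: a move by -1.7 kcal/mol. In its class, 100 steps computed alike, the same change comes to -1.2 kcal/mol in the median and to between -1.5 kcal/mol and -0.8 kcal/mol in eight of ten: this step lies under the lower end of that span. For a next step of this class computed alike: add the class's median to the barrier at B3LYP-D3(BJ)/def2-SVP and allow for 0.4 kcal/mol: in eight of ten or more of these steps the sum lay that near the barrier at B3LYP-D3(BJ)/def2-TZVP. This step's own sum, 17.5 kcal/mol, misses its barrier at B3LYP-D3(BJ)/def2-TZVP by 0.5 kcal/mol: more than the allowance; without the median added the miss is 1.7 kcal/mol; this step is itself among the 100 steps counted.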